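`Fc1c(cc[cH:1][c:2]1[NH:3][C:7](=[O:4])C1=C[C@@H]([C@H](O)[C@@H](O[C@@H](C(N)=O)[C@@H]2[C@@H](OC)[C@H]([C@@H](O2)n2ccc(=O)[nH]c2=O)O)[O:6]1)O)F`

Next to the moving part, the carbonyl carbon C7 carries the oxygen O4 and a ring carbon of a dihydropyran, and that ring carbon is bonded to the ring oxygen O6. The nitrogen N3 carries H3 and the aryl carbon C2, which belongs to a benzene ring with a pair of fluorines, one of them on the carbon beside C2. The whole molecule is drawn here: `Fc1c(cc[cH:1][c:2]1[NH:3][C:7](=[O:4])C1=C[C@@H]([C@H](O)[C@@H](O[C@@H](C(N)=O)[C@@H]2[C@@H](OC)[C@H]([C@@H](O2)n2ccc(=O)[nH]c2=O)O)[O:6]1)O)F`. Between those groups runs C7-N3, the bond that moves. The motion is a rotation about the bond from carbon to nitrogen in an N-aryl amide. The forecast was made from the drawing alone, and the calculation came after it. The energies and geometries were produced by a neural network potential named OrbMol v2.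

The forecaster read the start as the ordinary secondary amide arrangement, with C2 beside O4 and H3 pointing toward O6, and judged it a comfortable place to begin. H3 had weak contacts with O6 and probably with the nearby ortho fluorine, while the hydrogen on C1 could sit by O4 and keep the aryl ring in the amide plane. The end form, it reasoned, pushed the aryl ring against the dihydropyran ring, forced it out of plane at a cost in aryl conjugation, and left H3 beside O4 with nothing to offer in return, which made the step uphill by somewhat more than in a simple anilide. For the barrier it argued that the nitrogen lone pair was already shared with an electron-poor fluorinated ring and that the vinyl ether on the carbonyl weakened the carbon-nitrogen double-bond character further, which pointed below an alkyl amide. The gas phase, with nothing around to stabilise the polar start, took the barrier down again, and the lost contacts of H3 at the saddle point added a little back. At the saddle point it pictured the nitrogen pyramidalising and the lone pair leaving the carbonyl, with C7-N3 stretching clearly.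

The aryl ring, the dihydropyran and the far nucleoside stay bonded as drawn throughout. The first atoms to follow are those on N3. The side of O4 is held by C2 before the turn and by H3 after the turn. The torsion angle O4-C7-N3-H3 runs from about 180° through 98° at the transition state to about 0°. Before the turn the torsion angle O4-C7-N3-C2 is about -5°, at the saddle point -121°, after the turn about 170°. At the transition state both groups on N3 lean away from O4, one on each face of the carbonyl plane. C7-N3 is 1.42 Å at the transition state, against 1.36 Å before the turn and 1.37 Å after the turn. The guess of 1.43 Å for the axis at the transition state turned out 0.01 Å too long. Before the turn C7-O4 is 1.21 Å, at the transition state 1.20 Å, after the turn 1.22 Å. The angle sum at N3 is 359° before the turn, about 350° at the transition state and 360° after the turn. Just one of the two paths over the top was calculated. N3-C2 turns as well on the way. Before the turn the departure from flat about N3-C2 is about 0°, at the transition state about 40°, after the turn about 50°. Before the turn the distance H3···O6 is 2.1 Å, at the saddle point 2.8 Å, after the turn 3.8 Å.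

The zero is the first minimum, with gas-phase electronic energy. The step climbs over a 17.1 kcal/mol barrier. The path began from one starting conformer. The guess for the barrier, 16.0 kcal/mol, was 1.1 kcal/mol too low. The potential was built to copy ωB97M-V with def2-TZVPD. The same profile also gives a barrier of 10.1 kcal/mol for the way back. The step ends 7.0 kcal/mol above its start. On end minus start the forecaster gave 5.0 kcal/mol, which is 2.0 kcal/mol too low.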